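How close can somebody come to the barrier and the transition state of this step when the structures are all there is to go on?

Let us begin with what the forecaster could see, and what not. The forecaster could see the drawing of the step and the list of bonds that change, along with the level and the medium of the calculation. It could see no number from that calculation, neither an energy nor a distance.

The step as drawn is `CS[C:6](=[S:3])[O:8][C@@:4](C)(C(F)(F)F)[CH3:5]>>CS[C:6]([SH:3])=[O:8].C[C:4](C(F)(F)F)=[CH2:5]`.

Read the left side atom by atom. C6 is double-bonded to S3 and single-bonded to O8 and to a sulfur that bears a methyl group. O8 links C6 to C4, and C4 carries a methyl group, a trifluoromethyl group and C5. C5 is a further methyl carbon, and one of its hydrogens is named H5. On the right, the former H5 sits on S3, C6 is double-bonded to O8, and C4 is double-bonded to C5. So the drawing tells us that H5-S3 forms, H5-C5 breaks and C4-O8 breaks. In the same step C5-C4 rises to a double bond, O8-C6 rises to a double bond and C6-S3 drops to a single bond.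

The step drawn here, read from left to right, is a Chugaev elimination.

From here the forecaster had to reason without numbers. The forecaster reasoned that the tertiary carbon C4 should give up O8 more easily than a primary or secondary centre would. The forecaster also reasoned that the trifluoromethyl group would oppose positive charge building on C4, and that it would make the hydrogens on C5 less ready to transfer, though this last premise is probably mistaken, since the group's inductive pull should make them more acidic. The forecaster judged that these two effects would partly cancel and that the tertiary substitution would slightly outweigh the other. From that balance it guessed one figure for the barrier. The forecaster pictured a transition state with H5-C5 substantially broken and C4-O8 moderately stretched, and it guessed a length for each. The forecaster concluded that the transition state should be central, since both cleavages would be fairly advanced yet incomplete and the new double bond only partly formed.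

Now let us go through the calculation, starting with the height of the step. One convention comes with it: barriers are counted from the minimum at the reactant end of the path; unless something else is named they are given in electronic energy with zero-point energy, in the gas phase, at ωB97M-V/def2-TZVP//B3LYP-D3(BJ)/def2-SVP.

For this step the calculation gives a barrier of 35.7 kcal/mol in electronic energy with zero-point energy above the minimum at the reactant end of the path at ωB97M-V/def2-TZVP//B3LYP-D3(BJ)/def2-SVP in the gas phase. The blind forecast of 36.0 kcal/mol for the barrier in electronic energy with zero-point energy above the minimum at the reactant end of the path at ωB97M-V/def2-TZVP//B3LYP-D3(BJ)/def2-SVP in the gas phase was 0.3 kcal/mol too high, which counts as a hit.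

End to end, the step comes to a reaction energy of 2.0 kcal/mol in electronic energy with zero-point energy between the minima at the two ends of the path at ωB97M-V/def2-TZVP//B3LYP-D3(BJ)/def2-SVP in the gas phase.

Does anything stand between those two ends? The path has a single stage, and its saddle point has a single imaginary frequency of 488i cm-1.

Next comes the geometry, with the carbon that must give up H5. The path begins with an H5-C5 distance of 1.10 Å at the reactant end of the path, and the saddle point shows an H5-C5 distance of 1.24 Å at the transition state. The forecast of 1.35 Å for H5-C5 was 0.11 Å too long.

The carbon-oxygen bond is the other one to look at. Here the path opens with a C4-O8 distance of 1.45 Å at the reactant end of the path, and the optimised saddle point has a C4-O8 distance of 2.11 Å at the transition state. The forecast of 1.95 Å for C4-O8 was 0.16 Å too short.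

That leaves the sulfur, the new partner of the hydrogen. The saddle point holds an H5-S3 distance of 1.79 Å, and the finished bond has an H5-S3 distance of 1.35 Å at the product end of the path. The same saddle point also has an angle H5-C5-C4-O8 of 13° at the transition state.

To follow the change in each bond we need one further convention: by bond order is meant the Wiberg bond order in the IAO basis, by charge the IAO charge, at B3LYP-D3(BJ)/def2-SVP.

H5 stands between H5-C5 with a bond order of 0.58 at the transition state and H5-S3 with a bond order of 0.33. On the oxygen side the calculation has C4-O8 with a bond order of 0.26. Around the ring come C5-C4 with a bond order of 1.32, O8-C6 with a bond order of 1.51 and C6-S3 with a bond order of 1.28. The oxygen leaving C4 carries O8 with a charge of -0.31 e at the reactant end of the path, against O8 with a charge of -0.44 e at the transition state.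

How far has each bond come along its own change? H5-C5 stands at 38% of its change in bond order. H5-S3 stands at 33% of its change in bond order. C4-O8 stands at 70% of its change in bond order. As one figure for how evenly the bonds change, the calculation has a synchronicity of 0.76 at the transition state. On average the three forming and breaking bonds stand at 47% of their change in bond order at the transition state.

The blind forecast that the transition state would be central holds: the saddle point is central.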